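Groups first, from the reaction as drawn, `CO[C:2]1=[CH:4][C:7](=O)[C@@H:9]1OC(F)(F)F>>CO/[C:2]([CH:4]=[C:7]=O)=[CH:9]/OC(F)(F)F`: a methoxy group sits on C2, a trifluoromethoxy group on C9, a carbonyl oxygen on C7, and C4 bears one hydrogen. As drawn, from left to right, this step is an electrocyclic ring opening of a cyclobutenone to a vinylketene. The reactant is a four-membered all-carbon ring, and going round it the atoms run C2, C4, C7, C9 and back to C2. C2-C4 is its one carbon-carbon double bond; with the methoxy group on C2 this is an enol ether unit. C7 is the ketone carbon, flanked by C4 on one side and C9 on the other. C9 is the one saturated ring carbon: it holds a hydrogen, the trifluoromethoxy oxygen, C2 and C7, and it is the stereocentre of the reactant. The trifluoromethoxy group thus sits on one end of the bond that breaks, and the carbonyl carbon is the other end. C7-C9 breaks, and with it the ring is lost. C7-C4 rises to a double bond, so C7 is now the middle carbon of a ketene, doubly bonded to C4 and to its oxygen. C2-C9 rises to a double bond: a new alkene with the methoxy group on C2 and the trifluoromethoxy group on C9, drawn with those two oxygens on opposite sides, and C9 is a stereocentre no longer. C4-C2 drops to a single bond, and that bond now links the alkene to the ketene. Counted from the reactant at its lowest located minimum: electronic energies, gas phase, geometries from B3LYP-D3(BJ)/def2-SVP throughout. At B3LYP-D3(BJ)/def2-SVP this step's barrier is 29.5 kcal/mol, at ωB97M-V/def2-TZVP 32.6 kcal/mol: a move by +3.1 kcal/mol. Eight of ten of the 578 steps of its class computed alike show a move between +2.4 kcal/mol and +4.4 kcal/mol, with a median of +3.4 kcal/mol: this step lies inside that span. A next step of this class computed alike: its barrier at B3LYP-D3(BJ)/def2-SVP plus the class's median, give or take 1.0 kcal/mol, is what to expect at ωB97M-V/def2-TZVP: it held in eight of ten or more of these steps. Held against this step: the sum, 32.9 kcal/mol, lies 0.3 kcal/mol from the barrier at ωB97M-V/def2-TZVP, 32.6 kcal/mol: inside the allowance.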